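Student: How do I work out what the saddle point of this carbon dioxide loss looks like, and how high it lies?

Here is the problem in full. The reaction is `C=[CH:4][C:2](=O)[O:3][CH:7]=O>>O=[C:2]=[O:3].C=[CH:4][CH:7]=O`, in which a mixed anhydride of acrylic and formic acid gives carbon dioxide and acrolein. Barriers are counted from the reactant as the data set optimised it on its own; unless something else is named they are given in electronic energy, in the gas phase, at B3LYP-D3/TZVP. The energies are the RGD1 data set's own, at B3LYP-D3/TZVP; the set assigned the saddle point to this reaction with a trained classifier and reports no path followed from it at a DFT level; bond orders and charges are ours, at B3LYP-D3(BJ)/def2-SVP on the data set's geometries. Wanted are the barrier and the lengths of the three forming and breaking bonds at the transition state.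

Begin with the reactant as drawn. The vinyl carbon C4 is bonded to the carbonyl carbon C2. C2 is bonded to the bridging oxygen O3, and O3 is bonded to the formyl carbon C7. In the products, C2 and O3 belong to carbon dioxide, while C4 and C7 are bonded to each other in the aldehyde. So C2-C4 breaks, C7-O3 breaks, and C7-C4 forms. The bond C2-O3 is drawn single in the reactant and double in the product, so it rises to a double bond. The four atoms C4, C2, O3 and C7 close a ring of four at the saddle point, with the formyl group held between O3 and C4.

How long are the three partial bonds in that ring? The calculation gives lengths of 1.82 Å for C7-C4 and 1.71 Å for C2-C4 and 1.88 Å for C7-O3 at the transition state.

How far has each bond come in its change? For this a definition is needed: by bond order is meant the Wiberg bond order in the IAO basis, by charge the IAO charge, at B3LYP-D3(BJ)/def2-SVP on the data set's geometries. On the three shares the calculation gives this: C7-C4 stands at 49% of its change in bond order at the transition state, C2-C4 stands at 39% of its change in bond order, and C7-O3 stands at 65% of its change in bond order. For the two breaking bonds, at the transition state, C2-C4 is less advanced than C7-O3. What of the bond that stays in carbon dioxide? The calculation finds C2-O3 with a bond order of 1.40 at the transition state.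

Where does the saddle point stand between the two sides? On average, the three forming and breaking bonds have made 51% of their change in bond order on average, and this is a central transition state.

How high is the climb? For a ring of four atoms with three bonds changing, the calculation gives a 56.5 kcal/mol barrier in electronic energy at B3LYP-D3/TZVP in the gas phase (above the reactant as the data set optimised it on its own). What does the step yield in energy? The calculation gives a reaction energy of -11.7 kcal/mol in electronic energy at B3LYP-D3/TZVP in the gas phase (between the molecules of the two sides, each as the data set optimised it on its own). For the back reaction, carbon dioxide and the aldehyde face a 68.2 kcal/mol reverse barrier in electronic energy at B3LYP-D3/TZVP in the gas phase (above the separate products, each as the data set optimised it on its own).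

Answer: a barrier of 56.5 kcal/mol in electronic energy at B3LYP-D3/TZVP in the gas phase (above the reactant as the data set optimised it on its own); C7-C4 at 1.82 Å and C2-C4 at 1.71 Å and C7-O3 at 1.88 Å at the transition state.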